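Read off the drawing first. In `CC(=O)OCC[CH2:4][C:2](=O)[CH:5]=[N+:6]=[N-:7]`, C2 is a ketone carbon with two reacting neighbours: C4, a methylene, and C5, which carries one hydrogen and the diazo unit. N6 has the formal plus charge and N7 the formal minus. From C4 the chain runs through two further methylene carbons to the oxygen of an acetate ester.

Full reaction: `CC(=O)OCC[CH2:4][C:2](=O)[CH:5]=[N+:6]=[N-:7]>>CC(=O)OCC[CH2:4][CH:5]=[C:2]=O.[N:6]#[N:7]`.

The step drawn here, read from left to right, is a Wolff rearrangement.

C5-N6 breaks, and N6 and N7 leave as dinitrogen, `[N:6]#[N:7]`; N6-N7 is drawn double in the diazo unit and triple in dinitrogen. C4-C2 breaks and C4-C5 forms: C4 passes from C2 to C5 and takes its chain with it. C2-C5 rises to a double bond. That gives `CC(=O)OCC[CH2:4][CH:5]=[C:2]=O`, a ketene, in which C2 is doubly bonded to both C5 and its oxygen.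

The barriers told here are electronic energies, all at B3LYP-D3(BJ)/def2-SVP; as its zero a barrier has the reactant at its lowest located minimum; the structures are the gas-phase ones throughout, and a solvent model is laid on them in single-point calculations.

This step's barrier is 42.2 kcal/mol in a conductor-like polarizable continuum model of acetonitrile and 42.9 kcal/mol in the SMD (solvation model based on density) continuum model of acetonitrile: a change of +0.7 kcal/mol.

Across the 110 steps counted in this class, the shifts centre on a median of +0.6 kcal/mol, with eight of ten inside +0.3 kcal/mol to +0.8 kcal/mol; this step, itself counted, lies within that span.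

Turning to a further step of this class, the estimate of the barrier in the SMD model of acetonitrile is the value in the conductor-like model of acetonitrile plus 0.6 kcal/mol; the margin on that is 0.3 kcal/mol (so far does the span reach from its median); no error of a continuum model is in that margin, only the spread of the shift.

On the present step 42.2 kcal/mol plus 0.6 kcal/mol comes out at 42.8 kcal/mol, beside 42.9 kcal/mol computed in the SMD model of acetonitrile, a distance of 0.1 kcal/mol, inside the margin; had nothing been added, 0.7 kcal/mol would lie between the two. On the same geometries the more reliable ωB97M-V/def2-TZVP puts this step's gas-phase barrier 10.4 kcal/mol lower than B3LYP-D3(BJ)/def2-SVP does.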